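Question: for the addition of `C#[N+][O-]` to `CO/C=C/[N+](=O)[O-]`, follow the reaction along its path and say where the transition state lies, in what sequence the two new bonds change, and how high the barrier is.

Start at the reactant end, with both molecules as drawn. With labels they read `[CH:3]#[N+:5][O-:2]` and `CO/[CH:6]=[CH:1]/[N+](=O)[O-]`. In the three-atom partner, C3 carries one hydrogen and is triply bonded to N5, which bears a formal positive charge. N5 is singly bonded to O2, which bears the formal negative charge. In the alkene, C6 carries the methoxy group and C1 carries the nitro group, and a double bond joins C6 to C1.

The product is `CO[C@@H:6]1[CH:3]=[N:5][O:2][C@H:1]1[N+](=O)[O-]`, a ring of five atoms made of C6, C3, N5, O2 and C1. Reading reactants against product shows what must happen. C3-C6 forms and O2-C1 forms. C3-N5 drops to a double bond, and C6-C1 drops to a single bond. The methoxy group stays on C6 and the nitro group stays on C1, now on neighbouring ring carbons. At the transition state the reacting atoms form a ring of five atoms.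

Three things are open. Where on the path does the transition state lie? Do the two new bonds change as a pair or one after the other? How high is the barrier?

Two conventions come in here. On energies, what follows is electronic energy at B3LYP-D3(BJ)/def2-SVP in the gas phase wherever nothing else is named, with each barrier counted from the complex of the two partners. On the bonding measures, charges are IAO charges and bond orders are Wiberg bond orders in the IAO basis.

Now walk the path. Look at the gaps between the two pairs of atoms that are to be joined, near the reactant end of the stretch: 2% into the stretch of the path in which the bonds change, the electronic energy at B3LYP-D3(BJ)/def2-SVP in the gas phase stands at 14.0 kcal/mol above the complex of the two partners; C3-C6 is 2.46 Å long (bond order 0.07), O2-C1 is 2.58 Å long (0.04).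

Next, look for the top of the energy profile. In the calculation, the transition state lies at 33% of the stretch of the path in which the bonds change. The same two contacts are the thing to watch there: 33% into the stretch of the path in which the bonds change, the electronic energy at B3LYP-D3(BJ)/def2-SVP in the gas phase stands at 23.6 kcal/mol above the complex of the two partners; C3-C6 is 2.02 Å long (bond order 0.41), O2-C1 is 2.33 Å long (0.22). On the position of this saddle point, judged by how far the bond changes have come, the transition state is early.

The top of the profile gives the barrier. The computed path has a 23.6 kcal/mol barrier in electronic energy above the complex of the two partners at B3LYP-D3(BJ)/def2-SVP in the gas phase. A second energy on the same geometries yields a 25.3 kcal/mol barrier in electronic energy above the complex of the two partners at ωB97M-V/def2-TZVP//B3LYP-D3(BJ)/def2-SVP in the gas phase.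

Beyond the top, turn to the product end and look at the ring that is closing: 96% into the stretch of the path in which the bonds change, the electronic energy at B3LYP-D3(BJ)/def2-SVP in the gas phase stands at 15.4 kcal/mol below the complex of the two partners; C3-C6 is 1.53 Å long (bond order 0.96), O2-C1 is 1.57 Å long (0.88).

That leaves the question of sequence. The bond orders of the two new bonds were traced over the whole stretch, and along the path C3-C6 changes before O2-C1.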